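Question: for the opening of `C[C:7]1=[C:1](C)[CH2:8][CH2:3]1` to `C=C(C)C(=C)C`, how high is the barrier at each of the three levels applied to one set of optimised structures?

The bonds change within a ring of four reacting atoms at the saddle point: C1, C7, C3 and C8. The labelled reaction is `C[C:7]1=[C:1](C)[CH2:8][CH2:3]1>>C[C:7]([C:1](C)=[CH2:8])=[CH2:3]`. In the reactant, C7 and C1 share the double bond and each carries a methyl group. The two methylene carbons, C8 on C1 and C3 on C7, are joined to each other and so close the carbocycle. In the product that link is gone. C8-C3 breaks. C8-C1 rises to a double bond, C3-C7 rises to a double bond, and C1-C7 drops to a single bond. One bond breaks, none forms, and the three others only change their order. The product is an open chain with two terminal methylene ends, the methyl groups still standing on C1 and C7.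

The saddle point and the minima on both sides of it were optimised at B3LYP-D3(BJ)/def2-SVP in the gas phase; every other level is a single point on those structures. What does the climb cost at the level of the geometries? What do the two other levels give for it? How do the reaction energies come out?

A convention comes before any energy: barriers are counted from the minimum at the reactant end of the path; unless something else is named they are given in electronic energy, in the gas phase, at B3LYP-D3(BJ)/def2-SVP.

For the climb from the cyclic reactant to the saddle point, the calculation finds a 38.2 kcal/mol barrier in electronic energy above the minimum at the reactant end of the path at B3LYP-D3(BJ)/def2-SVP in the gas phase. The next level in line yields a 39.8 kcal/mol barrier in electronic energy above the minimum at the reactant end of the path at M06-2X/def2-TZVP//B3LYP-D3(BJ)/def2-SVP in the gas phase. The remaining one returns a 39.8 kcal/mol barrier in electronic energy above the minimum at the reactant end of the path at ωB97M-V/def2-TZVP//B3LYP-D3(BJ)/def2-SVP in the gas phase.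

Now the energy between the two ends of the path. The optimised minima are separated by a reaction energy of -3.3 kcal/mol in electronic energy between the minima at the two ends of the path at B3LYP-D3(BJ)/def2-SVP in the gas phase. The single points on them give a reaction energy of -4.2 kcal/mol in electronic energy between the minima at the two ends of the path at M06-2X/def2-TZVP//B3LYP-D3(BJ)/def2-SVP in the gas phase. From the remaining level comes a reaction energy of -3.1 kcal/mol in electronic energy between the minima at the two ends of the path at ωB97M-V/def2-TZVP//B3LYP-D3(BJ)/def2-SVP in the gas phase.

The shifts of the barrier are taken in the same order of levels. Set against B3LYP-D3(BJ)/def2-SVP, M06-2X/def2-TZVP//B3LYP-D3(BJ)/def2-SVP raises the barrier, counted from the minimum at the reactant end of the path, by 1.6 kcal/mol, both in electronic energy in the gas phase. Set against B3LYP-D3(BJ)/def2-SVP, ωB97M-V/def2-TZVP//B3LYP-D3(BJ)/def2-SVP raises the barrier, counted from the minimum at the reactant end of the path, by 1.6 kcal/mol, both in electronic energy in the gas phase.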